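`C/[N+:8]([CH2-:5])=[CH:7]/C#N.CCO[C:4]#[CH:1]>>CCO[C:4]1=[CH:1][CH2:5][N:8](C)[C@@H:7]1C#N`

`C/[N+:8]([CH2-:5])=[CH:7]/C#N.N#C[C:4]#[CH:1]>>C[N:8]1[CH2:5][CH:1]=[C:4](C#N)[C@H:7]1C#N`

Taken from left to right as drawn, the one reaction is a 1,3-dipolar cycloaddition of an azomethine ylide to an alkyne and so is the other.

Same in both: the left-hand side holds the same azomethine ylide, a chain of C5, N8 and C7 with a methyl group on N8 and a cyano group on C7, next to an alkyne whose two carbons are C4 and C1, with a hydrogen on C1. Each right-hand side is one molecule built on a five-membered ring of one nitrogen and four carbons. Two bonds are new on the right in both the ethoxy member and the cyano member: C7-C4 and C5-C1. No pair of atoms bonded on the left comes apart. C4-C1 is a triple bond on the left and a double bond on the right, and the double bond from N8 toward C7 on the left is a single bond on the right. The formal positive charge on N8 and the formal negative charge on C5 are gone from the right-hand side. The one changed group sits on C4: in the ethoxy member an ethoxy group, bound through its oxygen; in the cyano member a cyano group, bound through its carbon. C4 is itself an atom whose bonds change, and the group stands on it on both sides.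

Neither kind of energy has structures of its own: structures and harmonic frequencies are those of B3LYP-D3(BJ)/def2-SVP; one definition serves both members: right-hand side less left-hand side, taken between the separate, relaxed molecules of the two sides; only the kind of energy changes; level and medium stay B3LYP-D3(BJ)/def2-SVP and the gas phase; reaction energies are ranked with their signs, the more negative being the lower, and not ranked at 1.0 kcal/mol or less apart; free energy is meant at 298.15 K, with each molecule as an ideal gas at 1 atm; both reactions join two molecules into one; the entropy lost with the free motion of two molecules enters only the free energy, with a plus sign.

The reaction energies in electronic energy are -82.1 kcal/mol (the ethoxy member) and -72.5 kcal/mol (the cyano member): the ethoxy member is lower in reaction energy by 9.6 kcal/mol.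

Taken in free energy, the reaction energy is -63.2 kcal/mol in the ethoxy member's case and -55.7 kcal/mol in the cyano member's: the ethoxy member is lower in reaction energy by 7.5 kcal/mol.

The cyano member's reaction energy less the ethoxy member's equals the energy of an exchange on paper, in which the cyano member's reaction runs forwards and the ethoxy member's backwards.

Between electronic energy and free energy the shifts in reaction energy are +18.9 kcal/mol for the ethoxy member, +16.8 kcal/mol for the cyano member; with its sign, the difference is +9.6 kcal/mol before and +7.5 kcal/mol after the change, 2.1 kcal/mol apart.

The count for this class covers 545 pairs built from 374 reactions: this change of the kind of energy shifts a reaction energy by 17.7 kcal/mol and the difference within a pair by 0.7 kcal/mol, median sizes; in eight pairs out of ten the difference changes by at most 1.6 kcal/mol; of 468 pairs with a lower member in electronic energy, that member is still the lower in free energy in 429, the other one in none, and the call is too close in 39; that count includes this pair.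

On a further pair from this class, carry the difference in electronic energy over unchanged; eight times out of ten the difference in free energy lies within 1.6 kcal/mol of that; of the 468 ranked pairs the ranking survives in 429; one reaction energy alone shifts by 17.7 kcal/mol in the median, at least double the 0.7 kcal/mol of a difference; whether the harmonic treatment is right in itself, these counts do not say.

For this pair the rule is off by 2.1 kcal/mol, a miss outside the 1.6 kcal/mol that covers eight pairs in ten; the ethoxy member stays the lower member, in electronic energy and in free energy.

How often such an estimate holds was counted on some computed cases of the class; for further cases it may hold less often.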